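In `C[Si](C)(C)O[C:4]1=[CH:1][C:7](=[O:2])[C:8](=[O:5])[O:6]1>>C[Si](C)(C)O[C:4]([CH:1]=[C:7]=[O:2])=[O:6].[C-:8]#[O+:5]`, a trimethylsilyloxy group sits on C4, next to the ring oxygen O6, and a single hydrogen sits on the neighbouring C1. As drawn, from left to right, this step is a loss of carbon monoxide from a furan-2,3-dione to an alpha-oxoketene. The reactant is a five-membered ring of C4, C1, C7, C8 and O6, with its carbon-carbon double bond between C4 and C1. C7 is a ketone carbon bearing O2. C8 is a carbonyl carbon bearing O5, and it is bonded to both C7 and the ring oxygen O6. Both of these ring bonds at C8, O6-C8 and C8-C7, break. The ring opens, and C8 and O5 remain as carbon monoxide, drawn with a triple bond, a formal negative charge on C8 and a formal positive charge on O5. In the open chain, O6-C4 rises to a double bond, C1-C4 drops to a single bond and C7-C1 rises to a double bond. C4 now bears a carbonyl oxygen, and C7 is the central carbon of a ketene, doubly bonded to both C1 and O2. The two barriers are taken from the reactant at its lowest located minimum; one level serves throughout, B3LYP-D3(BJ)/def2-SVP in the gas phase, for geometries and harmonic frequencies too; in this class one molecule passes through the saddle point. To the electronic barrier is added the change in zero-point energy, the energy that a molecule's vibrations keep even at absolute zero. A correction of -2.4 kcal/mol leads from this step's barrier of 20.1 kcal/mol in electronic energy to 17.7 kcal/mol with zero-point energy. 337 of this class's steps give a median correction of -2.8 kcal/mol; their middle four fifths span -3.0 kcal/mol to -2.6 kcal/mol; the step told here lies over that range. Taking 2.8 kcal/mol off the electronic barrier of each of these steps gave the one with zero-point energy to within 0.2 kcal/mol in at least four cases in five: the margin to keep. Tried on this step: 20.1 kcal/mol with 2.8 kcal/mol taken off comes to 17.3 kcal/mol; the calculation gives 17.7 kcal/mol: 0.4 kcal/mol off, outside the margin.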